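The ring of `C[C@H:1]1[C:8]([Si](C)(C)C)=[CH:2][CH2:6][S:4]1(=O)=O` has five atoms. The sulfur S4 carries two oxygens and is bonded to C1 and C6. C1 bears a methyl group and a hydrogen, and C6 is a methylene. C8 stands next to C1, bears the trimethylsilyl group and is doubly bonded to C2. The E-alkene path starts from `C[C@@H:1]1[C:8]([Si](C)(C)C)=[CH:2][CH2:6][S:4]1(=O)=O`, the same ring drawn with the opposite configuration at C1. The two drawings are mirror images, and either enantiomer can take either the E-alkene path or the Z-alkene path.

Which bonds change? Two bonds break: C1-S4 breaks and C6-S4 breaks. The sulfur leaves with its two oxygens as sulfur dioxide, `O=S=O`. C1-C8 rises to a double bond, C2-C6 rises to a double bond, and C8-C2 drops to a single bond. In labelled form the Z-alkene path is `C[Si](C)(C)[C:8]1=[CH:2][CH2:6][S:4](=O)(=O)[C@H:1]1C>>C[Si](C)(C)/[C:8](=[CH:1]\C)[CH:2]=[CH2:6].O=[S:4]=O`, and the E-alkene path is `C[Si](C)(C)[C:8]1=[CH:2][CH2:6][S:4](=O)(=O)[C@@H:1]1C>>C[Si](C)(C)/[C:8](=[CH:1]/C)[CH:2]=[CH2:6].O=[S:4]=O`.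

Where do the two paths part? The list of changing bonds is the same on both. The fork lies in the geometry of the new double bond between C1 and C8. The Z-alkene path gives `[CH2:6]=[CH:2]/[C:8](=[CH:1]/C)[Si](C)(C)C`, with the methyl group on C1 and the trimethylsilyl group on C8 on the same side of that bond. The E-alkene path gives `[CH2:6]=[CH:2]/[C:8](=[CH:1]\C)[Si](C)(C)C`, with the methyl group on the same side as the vinyl arm made of C2 and C6.

What should this fork do to the two barriers? The forecaster reasoned that the two paths would differ in the sense of the twist at C1. It reasoned that the methyl group would swing inward on the E-alkene path and would collide with the hydrogens on C6. The forecaster thought that this penalty would be built into the ring geometry from the start. The forecaster argued that the outward swing on the Z-alkene path would avoid that collision but would set the methyl group beside the trimethylsilyl group. The forecaster judged that the long silicon-carbon bonds would soften this second contact. The forecaster expected that the Z-alkene path would have the lower barrier and that the silyl contact would trim the gap between the paths.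

Now the barriers. Unless something else is named, an energy here is an electronic energy at ωB97M-V/def2-TZVP on geometries from B3LYP-D3(BJ)/def2-SVP in the gas phase, and a barrier is counted from the reactant at its lowest located minimum. The blind forecast that the Z-alkene path would have the lower barrier holds: the barrier in electronic energy above the reactant at its lowest located minimum at ωB97M-V/def2-TZVP//B3LYP-D3(BJ)/def2-SVP in the gas phase on the E-alkene path, 37.9 kcal/mol, is higher than that on the Z-alkene path, 34.3 kcal/mol. As to the width of the gap, the blind forecast of 2.0 kcal/mol for the gap by which the Z-alkene path would lie below the other, both barriers taken in electronic energy above the reactant at its lowest located minimum at ωB97M-V/def2-TZVP//B3LYP-D3(BJ)/def2-SVP in the gas phase, came out 1.6 kcal/mol too small, which counts as a hit.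

How do the two paths stand against each other? The Z-alkene path is favoured over the E-alkene path, of the paths computed. The barrier in electronic energy above the reactant at its lowest located minimum at ωB97M-V/def2-TZVP//B3LYP-D3(BJ)/def2-SVP in the gas phase of the Z-alkene path lies 3.6 kcal/mol below that of the E-alkene path.

What do the two transition states look like? By bond order is meant the Wiberg bond order in the IAO basis, by charge the IAO charge, at B3LYP-D3(BJ)/def2-SVP. In the calculation, the transition state is central in both paths. Set side by side at that point, the two paths are about the same in the mean share of their change in bond order that the two breaking bonds have made, the charge on C1, the charge on C6, the charge on S4 and the synchronicity, all at the transition state.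

What do the separated products come to? For the full loss of sulfur dioxide, the reaction energy in electronic energy between the separate, relaxed molecules of the two sides at ωB97M-V/def2-TZVP//B3LYP-D3(BJ)/def2-SVP in the gas phase on the E-alkene path, 21.9 kcal/mol, is lower than that on the Z-alkene path, 23.0 kcal/mol.

Finally, the geometries carry energies of their own, and the barrier in electronic energy above the reactant at its lowest located minimum at B3LYP-D3(BJ)/def2-SVP in the gas phase on the Z-alkene path, 19.9 kcal/mol, is lower than that on the E-alkene path, 22.4 kcal/mol.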